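Let us put the two pairs on the board and read them as drawn. The diene in both is `[CH:4]1=[CH:3]C2([CH:1]=[CH:7]1)CC2`, a ring of five carbons with a cyclopropane on its saturated carbon. Its partner is `C/[CH:6]=[CH:5]/C=O` in the formyl member and `C/[CH:6]=[CH:5]/C#N` in the cyano member. The diene ends are C3 and C1. The alkene carbons are C6 and C5: C6 carries a methyl group in both members, and C5 carries the group we vary. Two bonds form, C3-C6 and C1-C5, and the reacting atoms make a ring of six atoms. C4-C7 rises to a double bond, while C3-C4, C7-C1 and C6-C5 drop to single bonds. The one change between the members sits directly on C5, an atom that gains a bond.

From the structures, the forecaster reasoned that both groups would pull electron density out of the alkene and lower its empty orbital. It thought the formyl group would do this more effectively, with its carbon-oxygen double bond carrying negative character from C5 onto oxygen. The forecaster judged that the cyano group would withdraw less and polarize the alkene less. It also expected the formyl group to gain an overlap with the C4-C7 unit that the thinner cyano group would offer only weakly. The forecaster concluded that the formyl member would have the lower barrier, and it guessed a definite size for the gap.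

Barriers are counted from the separated molecules; unless something else is named they are given in electronic energy, in the gas phase, at ωB97M-V/def2-TZVP//B3LYP-D3(BJ)/def2-SVP. The blind forecast that the formyl member would have the lower barrier holds: the barrier in electronic energy above the separated molecules at ωB97M-V/def2-TZVP//B3LYP-D3(BJ)/def2-SVP in the gas phase for the cyano member, 19.6 kcal/mol, is higher than that for the formyl member, 18.0 kcal/mol. On the size of the gap, the blind forecast of 3.0 kcal/mol for the gap by which the formyl member would lie below the other, both barriers taken in electronic energy above the separated molecules at ωB97M-V/def2-TZVP//B3LYP-D3(BJ)/def2-SVP in the gas phase, came out 1.4 kcal/mol too large, which counts as a hit. Read from one member to the other, the barrier in electronic energy above the separated molecules at ωB97M-V/def2-TZVP//B3LYP-D3(BJ)/def2-SVP in the gas phase of the cyano member lies 1.6 kcal/mol above that of the formyl member.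

We turn now to the two transition states; bond orders are Wiberg bond orders in the IAO basis and charges are IAO charges, at B3LYP-D3(BJ)/def2-SVP. The varied group stands on C5. The bond to ask about now is C1-C5. The share of its change in bond order that C1-C5 has made at the transition state of the formyl member, 26%, is smaller than that at the transition state of the cyano member, 34%. At the other new bond, at the methyl end, the share of its change in bond order that C3-C6 has made at the transition state of the cyano member, 47%, is smaller than that at the transition state of the formyl member, 53%. Within the formyl member alone, at the transition state of the formyl member, C1-C5 is less advanced than C3-C6. As for the place of each saddle point on its path, the transition state of the formyl member is early, and the transition state of the cyano member is central.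

What about the four carbons that take up the new bonds? Here the two members are about the same in the charge on C3, the charge on C1, the charge on C6 and the charge on C5, all at the transition state.

Now we follow each step to its end, at the products, where the reaction energy in electronic energy between the separate, relaxed molecules of the two sides at ωB97M-V/def2-TZVP//B3LYP-D3(BJ)/def2-SVP in the gas phase for the formyl member, -22.4 kcal/mol, is higher than that for the cyano member, -25.8 kcal/mol.

We close on the two barriers once more: the barrier in electronic energy above the separated molecules at B3LYP-D3(BJ)/def2-SVP in the gas phase for the formyl member, 12.2 kcal/mol, is lower than that for the cyano member, 14.6 kcal/mol.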